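The step as drawn is `Clc1cccc([C:6]#[N+:5][O-:4])c1.C[C:9]#[CH:7]>>C[c:9]1[c:6](-c2cccc(Cl)c2)[n:5][o:4][cH:7]1`. On the left stands `Clc1cccc([C:6]#[N+:5][O-:4])c1`: C6 carries a chlorophenyl ring, with the chlorine meta to C6, and is joined by a triple bond to N5. N5 bears a positive formal charge and is bonded to O4, which bears a negative one. The other reactant is `C[C:9]#[CH:7]`: C9 carries a methyl group, C7 carries a hydrogen atom, and a triple bond joins these two carbons. In the chain of C6, N5 and O4, the carbon and the oxygen stand at the two ends. Two bonds form: C6-C9 forms, and O4-C7 forms. The product `C[c:9]1[cH:7][o:4][n:5][c:6]1-c1cccc(Cl)c1` holds a five-membered ring. Around that ring, O4 is bonded to N5 and C7, N5 to C6, C6 to C9, and C9 to C7. The methyl group on C9 stands next to the chlorophenyl ring on C6, and the hydrogen atom on C7 stands next to O4. As drawn, from left to right, this step is a 1,3-dipolar cycloaddition of a nitrile oxide to an alkyne.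

The drawings give the connections at the two ends of the path; what lies between them is for the calculation to tell. For the energies, here the level is B3LYP-D3(BJ)/def2-SVP in the gas phase, energies are told in electronic energy and a barrier is measured from the complex of the two partners, save where something else is named. For the bonds, the charges are IAO charges and the bond orders are of Wiberg's kind, in the IAO basis. Where on the path does the transition state lie? The transition state is reached at 25% of the stretch of the path in which the bonds change. The atoms to watch are the pair C6 and C9 and the pair O4 and C7. At 25% of the stretch of the path in which the bonds change, the electronic energy at B3LYP-D3(BJ)/def2-SVP in the gas phase is 20.3 kcal/mol above the complex of the two partners, with C6-C9 at 2.25 Å (bond order 0.26), O4-C7 at 2.26 Å (0.23). How high is the barrier of this step? The climb comes out as a barrier of 20.3 kcal/mol at B3LYP-D3(BJ)/def2-SVP in the gas phase, in electronic energy, above the complex of the two partners, and beside it stands a barrier of 21.5 kcal/mol at ωB97M-V/def2-TZVP//B3LYP-D3(BJ)/def2-SVP in the gas phase, in electronic energy, above the complex of the two partners. How far have the two forming bonds come at the transition state? The two forming bonds have made 20% of their change in bond order at the transition state, on average: by that measure (under 40% early, over 60% late) it is early; where it lies on the way, in per cent of the stretch, is another measure. The path has a single stage.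

The next place to look is again at C6-C9 and O4-C7, the two new bonds of the ring. At 97% of the stretch of the path in which the bonds change, the electronic energy at B3LYP-D3(BJ)/def2-SVP in the gas phase is 58.4 kcal/mol below the complex of the two partners, with C6-C9 at 1.50 Å (bond order 1.14), O4-C7 at 1.48 Å (1.05). From the point at 97% of that stretch the energy has 12.9 kcal/mol yet to fall to the minimum at the product end of the path. For the step, the calculation gives a reaction energy of -71.3 kcal/mol at B3LYP-D3(BJ)/def2-SVP in the gas phase, in electronic energy, between the minima at the two ends of the path.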